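Let me start with what is on the page. The step as drawn is `CC(=O)[CH:8]=[N+:7]=[N-:2].CC(C)[C:5]#[C:3]C>>CC(=O)[C@@H:8]1[N:7]=[N:2][C:3](C)=[C:5]1C(C)C`. I take the left partner. C8 carries a hydrogen and a carbonyl group, and that carbonyl group carries a methyl group. C8 is bonded to N7, and N7 is bonded to N2. N7 has the formal plus charge. N2 has the formal minus charge and is the end atom of the chain. I take the right partner. C5 and C3 are the two alkyne carbons. C5 carries an isopropyl group. C3 carries a methyl group.

As drawn, from left to right, this step is a 1,3-dipolar cycloaddition of a diazo compound to an alkyne.

Now I go through the bonds, one at a time. C8-C5 forms. N2-C3 forms. C8-N7 drops to a single bond. C5-C3 is drawn triple on the left and double on the right. I read the substituents off the right side. The isopropyl group stays on C5, and C5 is now bonded to C8. The methyl group stays on C3, and C3 is now bonded to N2. C8 keeps its hydrogen and its carbonyl group. The formal charges are gone on the right. The product as drawn holds a five-membered ring.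

That is all the drawing gives me. From here on I need the calculation, and I fix my terms now. Unless the sentence names something else, read every energy as electronic energy at B3LYP-D3(BJ)/def2-SVP in the gas phase and every barrier as measured from the complex of the two partners. The charges are IAO charges and the bond orders are of Wiberg's kind, in the IAO basis.

I follow the path from the reactant end. My eyes go to C8 and C5, and to N2 and C3. How far apart do these pairs stand near the start of the stretch? The point at 4% of the stretch of the path in which the bonds change has an electronic energy at B3LYP-D3(BJ)/def2-SVP in the gas phase of 15.4 kcal/mol above the complex of the two partners, with 2.60 Å for C8-C5 (bond order 0.06), 2.52 Å for N2-C3 (0.07).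

Where does the transition state lie? The transition state is reached at 34% of the stretch of the path in which the bonds change.

How high is it? The calculation gives a barrier that comes to 22.9 kcal/mol in electronic energy above the complex of the two partners at B3LYP-D3(BJ)/def2-SVP in the gas phase. Right beside it stands a barrier that comes to 25.5 kcal/mol in electronic energy above the complex of the two partners at ωB97M-V/def2-TZVP//B3LYP-D3(BJ)/def2-SVP in the gas phase.

How far have the two forming bonds come at that point? At the transition state the two forming bonds stand, on average, at 28% of their change in bond order; under 40% counts as early and over 60% as late, so it is early; the per cent of the stretch measures something else, the place on the way. Along the path the bonds change in one stage.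

I move on towards the product side. What do C8-C5 and N2-C3 look like at the close of the stretch? The point at 96% of the stretch of the path in which the bonds change has an electronic energy at B3LYP-D3(BJ)/def2-SVP in the gas phase of 25.5 kcal/mol below the complex of the two partners, with 1.59 Å for C8-C5 (bond order 0.95), 1.56 Å for N2-C3 (0.99).

From the point at 96% of that stretch the energy has 12.6 kcal/mol yet to fall to the minimum at the product end of the path. The step has a -38.1 kcal/mol reaction energy in electronic energy between the minima at the two ends of the path at B3LYP-D3(BJ)/def2-SVP in the gas phase.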